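Look with me at the starting structure, `C/[CH:4]=[C:5](/N)N[CH2:9][C:8](=O)O`, and read off what sits where. C4 carries a methyl group and is joined by a double bond to C5. C5 bears an amino group and a second nitrogen, and that nitrogen leads on to the methylene C9. C9 in turn holds C8, the carbon of the carboxylic acid group. Now the product, `C[C@@H:4]([C:8](=O)O)[C@:5]1(N)N[CH2:9]1`. What has changed? C8 is bonded to C4, and C9 is bonded to C5, so C5, C9 and the nitrogen between them make a three-membered ring as drawn. In bonds: C9-C8 breaks, C8-C4 forms, C9-C5 forms, and C5-C4 drops to a single bond. The acid group passes from one carbon to another while the methylene closes onto its neighbour across the nitrogen.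

Which atoms take part at the saddle point? C4, C5, C9 and C8, and there the reacting atoms form a ring of four atoms. The saddle point and the minima on both sides were optimised at B3LYP-D3(BJ)/def2-SVP; every other level is a single point on those structures.

You can now put the open questions. How high is the climb from the reactant minimum to this saddle point? How does the number read at the other levels? A word on conventions comes ahead of any energy: what follows is electronic energy at B3LYP-D3(BJ)/def2-SVP in the gas phase wherever nothing else is named, with each barrier counted from the minimum at the reactant end of the path.

For the climb, the calculation finds that the barrier in electronic energy above the minimum at the reactant end of the path in the gas phase, always with the saddle point and the minima on both sides as optimised at B3LYP-D3(BJ)/def2-SVP, comes to 69.4 kcal/mol at B3LYP-D3(BJ)/def2-SVP, 71.2 kcal/mol at B3LYP/def2-SVP and 67.4 kcal/mol at M06-2X/def2-TZVP. What does the dispersion term do here? Within the same basis set, at B3LYP-D3(BJ)/def2-SVP, in electronic energy, the D3(BJ) dispersion term lowers the barrier, counted from the minimum at the reactant end of the path, by 1.8 kcal/mol. And the third level? There, going from B3LYP-D3(BJ)/def2-SVP to M06-2X/def2-TZVP//B3LYP-D3(BJ)/def2-SVP, in electronic energy in the gas phase, lowers the barrier, counted from the minimum at the reactant end of the path, by 2.0 kcal/mol.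

What about the energy of the product against the reactant? At the geometry's own level you get a reaction energy in electronic energy between the minima at the two ends of the path at B3LYP-D3(BJ)/def2-SVP in the gas phase that comes to 16.5 kcal/mol. Leaving the dispersion term out yields a reaction energy in electronic energy between the minima at the two ends of the path at B3LYP/def2-SVP//B3LYP-D3(BJ)/def2-SVP in the gas phase that comes to 17.9 kcal/mol. The remaining single point returns a reaction energy in electronic energy between the minima at the two ends of the path at M06-2X/def2-TZVP//B3LYP-D3(BJ)/def2-SVP in the gas phase that comes to 10.6 kcal/mol.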